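The question is what separates the two ways in which `CC(C)CC1=C[C@@H](C)S(=O)(=O)C1` can lose sulfur dioxide, one leading to an E-alkene and one to a Z-alkene.

The ring of `CC(C)C[C:5]1=[CH:7][C@@H:8](C)[S:9](=O)(=O)[CH2:4]1` holds five atoms. S9 stands between C4 and C8 and carries two oxygen atoms. C4 is a methylene carbon bonded to C5. C8 bears a methyl group and one hydrogen, and it is the stereocentre of the ring. C7, next to C8, carries one hydrogen and is joined by the ring double bond to C5. C5 also bears the isobutyl group.

Two bonds break on both paths, C8-S9 and C4-S9, and `O=S=O` leaves. C8-C7 rises to a double bond, C5-C4 rises to a double bond, and C7-C5 drops to a single bond. The bonds are the same on both paths, and the name is what differs: the E-alkene path leads to `[CH2:4]=[C:5](/[CH:7]=[CH:8]/C)CC(C)C`, the Z-alkene path to `[CH2:4]=[C:5](/[CH:7]=[CH:8]\C)CC(C)C`. The two dienes differ in the geometry of the C8-C7 double bond, which carries the methyl group at C8.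

The forecaster reasoned that C4 and C8 must rotate in a correlated way as they leave sulfur. It reasoned that the sense of this rotation would decide where the methyl group on C8 ends up. An outward swing of that group would lead to the E-alkene path and would place it in open space. An inward swing would lead to the Z-alkene path and should push the group toward the inner hydrogen on C4. The forecaster expected that this inward rotation would cost energy while the ring was still partly intact. It thought that the isobutyl group on C5 would leave this ordering unchanged. The forecaster expected that the E-alkene path would have the lower barrier, and it guessed a size for the gap between the two paths.

The level is ωB97M-V/def2-TZVP//B3LYP-D3(BJ)/def2-SVP in the gas phase and the energies are given in electronic energy, unless something else is named; a barrier is counted from the reactant at its lowest located minimum. On the order of the two barriers, the blind forecast that the E-alkene path would have the lower barrier holds: the barrier in electronic energy above the reactant at its lowest located minimum at ωB97M-V/def2-TZVP//B3LYP-D3(BJ)/def2-SVP in the gas phase on the Z-alkene path, 39.3 kcal/mol, is higher than that on the E-alkene path, 33.4 kcal/mol. The blind forecast of 3.0 kcal/mol for the gap by which the E-alkene path would lie below the other, both barriers taken in electronic energy above the reactant at its lowest located minimum at ωB97M-V/def2-TZVP//B3LYP-D3(BJ)/def2-SVP in the gas phase, came out 2.9 kcal/mol too small. The E-alkene path is favoured over the Z-alkene path, of the paths computed, and the barrier in electronic energy above the reactant at its lowest located minimum at ωB97M-V/def2-TZVP//B3LYP-D3(BJ)/def2-SVP in the gas phase of the Z-alkene path lies 5.9 kcal/mol above that of the E-alkene path.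

Next come the transition states, with the two breaking bonds in view. Each path passes one saddle point. In the optimised structures one finds 2.47 Å for C8-S9 and 2.15 Å for C4-S9 at the E-alkene transition state. Bond orders are Wiberg bond orders in the IAO basis, at B3LYP-D3(BJ)/def2-SVP. The two breaking bonds have made 54% of their change in bond order on average at the E-alkene transition state, and at the E-alkene transition state, C8-S9 is further along than C4-S9. The two breaks come with a synchronicity of 0.81 at the E-alkene transition state. The other saddle point has 2.49 Å for C8-S9 and 2.24 Å for C4-S9 at the Z-alkene transition state. The two breaking bonds have made 59% of their change in bond order on average, with a synchronicity of 0.89 at the Z-alkene transition state. The transition state is central in both paths.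

Now the two saddle points side by side, one question at a time. For the bond at C8, C8-S9 at the E-alkene transition state, 2.47 Å, and that bond at the Z-alkene transition state, 2.49 Å, are about the same. Turning to the balance of the two breaking bonds, the synchronicity at the Z-alkene transition state, 0.89, is larger than that at the E-alkene transition state, 0.81. The products of each path are a diene and sulfur dioxide. The reaction energy in electronic energy between the separate, relaxed molecules of the two sides at ωB97M-V/def2-TZVP//B3LYP-D3(BJ)/def2-SVP in the gas phase on the Z-alkene path, 23.4 kcal/mol, is higher than that on the E-alkene path, 19.1 kcal/mol. A second pair of barriers completes the energies: the barrier in electronic energy above the reactant at its lowest located minimum at B3LYP-D3(BJ)/def2-SVP in the gas phase on the E-alkene path, 19.5 kcal/mol, is lower than that on the Z-alkene path, 23.9 kcal/mol. For the bond at C4, C4-S9 at the Z-alkene transition state, 2.24 Å, is longer than that bond at the E-alkene transition state, 2.15 Å.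

Does the barrier go along with the C4-S9 distance at the transition state in this pair?

In this pair the lower barrier in electronic energy above the reactant at its lowest located minimum at ωB97M-V/def2-TZVP//B3LYP-D3(BJ)/def2-SVP in the gas phase goes with the shorter C4-S9 distance at the transition state.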